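Reactant end of the path: two separate molecules, nothing yet joining them. The whole step as drawn, with labels on the reacting atoms: `Fc1c(F)c(F)c([N:3]=[N+:4]=[N-:2])c(F)c1F.FC(F)(F)OC[C:6]#[CH:8]>>Fc1c(F)c(F)c(-[n:3]2[n:4][n:2][cH:8][c:6]2COC(F)(F)F)c(F)c1F`.

As drawn, from left to right, this step is a 1,3-dipolar cycloaddition of an azide to an alkyne.

Reading the left side: the chain of three nitrogens hangs from a benzene ring that carries five fluorines. N3 is the nitrogen bonded to that ring, N4 is the central one with the formal plus charge, and N2 is the terminal one with the formal minus charge. In the other molecule, C6 and C8 are joined by a triple bond. C8 carries the hydrogen. C6 carries a methylene group, and that methylene leads through an oxygen to the trifluoromethyl group.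

Reading the right side: N3 still holds the fluorinated ring and now also has a bond to C6. N2 now has a bond to C8. A new ring appears, and counting round it gives five atoms, three nitrogens and two carbons. C6 keeps its side chain and C8 keeps its hydrogen. Two bonds form in this step, N3-C6 and N2-C8, and no bond breaks in the drawing.

Open questions for this path: where does the transition state lie, how high is it, and what is the energy difference between the two ends?

For the energies in these notes, unless the sentence names something else, read every energy as electronic energy at B3LYP-D3(BJ)/def2-SVP in the gas phase and every barrier as measured from the complex of the two partners. For the bonds, by bond order is meant the Wiberg bond order in the IAO basis.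

On the path, the atom pairs to watch are N3 with C6 and N2 with C8. At 1% of the stretch of the path in which the bonds change, the electronic energy at B3LYP-D3(BJ)/def2-SVP in the gas phase is 10.2 kcal/mol above the complex of the two partners, with N3-C6 at 2.50 Å (bond order 0.07), N2-C8 at 2.47 Å (0.08).

The next thing to locate is the saddle point itself. Where does the transition state lie? 30% of the stretch of the path in which the bonds change lies before the transition state. Judged by how far the bond changes have come at the transition state, 23% on average (under 40% early, over 60% late), the transition state is early; the per cent of the stretch says where it lies on the way, which is another measure.

How high is it? The calculation gives a barrier of 17.1 kcal/mol in electronic energy above the complex of the two partners at B3LYP-D3(BJ)/def2-SVP in the gas phase. Next to it stands a barrier of 21.2 kcal/mol in electronic energy above the complex of the two partners at ωB97M-V/def2-TZVP//B3LYP-D3(BJ)/def2-SVP in the gas phase. The path runs in one stage.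

Back to the same two pairs, N3 with C6 and N2 with C8. At 74% of the stretch of the path in which the bonds change, the electronic energy at B3LYP-D3(BJ)/def2-SVP in the gas phase is 17.9 kcal/mol below the complex of the two partners, with N3-C6 at 1.80 Å (bond order 0.81), N2-C8 at 1.53 Å (1.04). The path goes on beyond the point at 74% of that stretch: the energy there is still 45.6 kcal/mol above the minimum at the product end of the path. The step as a whole has a -63.5 kcal/mol reaction energy in electronic energy between the minima at the two ends of the path at B3LYP-D3(BJ)/def2-SVP in the gas phase.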